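`c1c[cH:3][n:8][n:2][cH:4]1.Cl[C:1]#[CH:5]`

Chlorine sits on C1 of the alkyne and a hydrogen on C5, while C3 and C4 each carry one hydrogen and stand next to the ring nitrogens N8 and N2, as the drawing shows: `c1c[cH:3][n:8][n:2][cH:4]1.Cl[C:1]#[CH:5]>>Cl[c:1]1[cH:3]cc[cH:4][cH:5]1.[N:2]#[N:8]`. The step drawn here, read from left to right, is a Diels-Alder reaction of a triazine or pyridazine with an alkyne in which dinitrogen leaves in the same kinetic step. From the saddle point the path followed at this level leads down to the aromatic ring and dinitrogen and passes the bicyclic adduct's geometry without stopping at a minimum. On the left stand pyridazine, a six-membered ring with two neighbouring nitrogens, and chloroacetylene. On the right stand chlorobenzene and dinitrogen. The new bonds on the product side are C4-C5 and C3-C1, and these tie the two alkyne carbons into the ring. Gone are C4-N2 and N8-C3, the two bonds that held the nitrogens to ring carbons. N2 and N8, neighbours in the ring, leave as one molecule, with N2-N8 now the triple bond of dinitrogen. C5-C1, the triple bond of the alkyne, is a ring bond of chlorobenzene. There C1 has C3 and C5 as neighbours, and the two unlabelled ring carbons of pyridazine lie between C3 and C4. By reaction energy is meant the difference between the separate, relaxed molecules of the two sides; the two levels differ in how the energy is computed, not in the structures: the geometries are those of B3LYP-D3(BJ)/def2-SVP; all energies are electronic energies in the gas phase. At M06-2X/def2-TZVP this step's reaction energy is -107.8 kcal/mol; at ωB97M-V/def2-TZVP it is -109.5 kcal/mol: the reaction energy shifts by -1.7 kcal/mol. Within the class, over 156 counted steps, shifts run from -2.0 kcal/mol to -0.8 kcal/mol in eight cases of ten, with a median of -1.3 kcal/mol; this step, one of those counted, lies inside that span. For a further step of this class, the estimate of the reaction energy at ωB97M-V/def2-TZVP is the value at M06-2X/def2-TZVP less 1.3 kcal/mol, give or take 0.7 kcal/mol (how far that span reaches from its median); what the margin covers is the shift's spread among the counted steps, not the error of either level. Applied to this step, the rule turns -107.8 kcal/mol into -109.1 kcal/mol (less 1.3 kcal/mol); at ωB97M-V/def2-TZVP the calculation gives -109.5 kcal/mol; the difference, 0.4 kcal/mol, is inside the margin.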